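Question: for the rearrangement `[N:7]#[C:9][CH2:4][NH:8][CH:2]=[O:3]>>[H]/[N:8]=[CH:2]/[O:3][N:7]=[C:9]=[CH2:4]`, describe the step from its structures and state how high the barrier comes out at each level of theory applied to it.

Answer. The reactant `[N:7]#[C:9][CH2:4][NH:8][CH:2]=[O:3]` is an open chain. The methylene carbon C4 carries the cyano group, made of C9 and N7, on one side and the amide nitrogen N8 on the other. N8 bears one hydrogen and is bonded to the formyl carbon C2, which holds the carbonyl oxygen O3. The two ends of the chain are therefore O3 and N7, and the product `[H]/N=C/ON=C=C` joins exactly these two atoms.

Reading the two structures against each other gives the list of changes. O3-N7 forms. N8-C4 breaks. C9-N7 drops to a double bond, and C4-C9 rises to a double bond, so that N7, C9 and C4 end as a cumulated chain with a terminal methylene group. C2-N8 rises to a double bond, and O3-C2 drops to a single bond, so the amide becomes an imidate whose oxygen is bonded to nitrogen. The hydrogen stays on N8 throughout. At the saddle point the reacting atoms O3, C2, N8, C4, C9 and N7 form a ring of six atoms.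

Two questions are open. How high is the barrier for this reshuffling of six bonds? How far does the number depend on the level at which the energy is evaluated? One convention is needed for what comes next: what follows is electronic energy at B3LYP-D3(BJ)/def2-SVP in the gas phase wherever nothing else is named, with each barrier counted from the minimum at the reactant end of the path.

The saddle point and the minima on both sides were optimised at B3LYP-D3(BJ)/def2-SVP, and every other level is a single point on those structures. For the geometry's own level the calculation finds a 91.7 kcal/mol barrier in electronic energy above the minimum at the reactant end of the path at B3LYP-D3(BJ)/def2-SVP in the gas phase, and the product end lies at a reaction energy in electronic energy between the minima at the two ends of the path at B3LYP-D3(BJ)/def2-SVP in the gas phase that comes to 75.3 kcal/mol.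

Next comes the same level with its dispersion term left out, where the step has a 92.5 kcal/mol barrier in electronic energy above the minimum at the reactant end of the path at B3LYP/def2-SVP//B3LYP-D3(BJ)/def2-SVP in the gas phase. As for that term, at B3LYP-D3(BJ)/def2-SVP, in electronic energy, the D3(BJ) dispersion term moves the barrier, counted from the minimum at the reactant end of the path, by 0.8 kcal/mol, which counts as about the same. The two ends of the path are then separated by a reaction energy in electronic energy between the minima at the two ends of the path at B3LYP/def2-SVP//B3LYP-D3(BJ)/def2-SVP in the gas phase that comes to 75.2 kcal/mol.

The remaining level yields a 96.0 kcal/mol barrier in electronic energy above the minimum at the reactant end of the path at ωB97M-V/def2-TZVP//B3LYP-D3(BJ)/def2-SVP in the gas phase, beside a reaction energy in electronic energy between the minima at the two ends of the path at ωB97M-V/def2-TZVP//B3LYP-D3(BJ)/def2-SVP in the gas phase that comes to 76.0 kcal/mol. Set against the geometry's own level, in electronic energy in the gas phase, the change from B3LYP-D3(BJ)/def2-SVP to ωB97M-V/def2-TZVP//B3LYP-D3(BJ)/def2-SVP raises the barrier, counted from the minimum at the reactant end of the path, by 4.3 kcal/mol.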